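In `C/[C:6](N[CH:8]=[O:9])=[CH:5]\N>>C[C:6]12N[CH:8]1[O:9][CH:5]2N`, the double bond C6-C5 carries an amino group on C5 and, on C6, a methyl group and the nitrogen of a formamide unit, whose formyl carbon is C8 and whose oxygen is O9. In this step, as in every member of its class, a carbon-carbon bond forms, a carbon-oxygen bond forms, a carbon-carbon double bond becomes a single bond and a carbon-oxygen double bond becomes a single bond; the members are steps that start from one molecule, all from a public data set and recomputed here. The sorting looks at the changing bonds and at which of them share an atom, at nothing beyond in the molecule; the members hold up to 9 non-hydrogen atoms. The reactant is a single open-chain molecule in which C5 also bears one hydrogen, C6 bears none, and C8 bears one hydrogen beside O9 and the nitrogen. That nitrogen links C6 to C8, and O9 is the end atom of the formyl group. C6-C8 forms between the carbon that bears the nitrogen and the formyl carbon, and C5-O9 forms between the carbon that bears the amino group and the formyl oxygen. C6-C5 drops to a single bond, and C8-O9 drops to a single bond. The product `C[C:6]12N[CH:8]1[O:9][CH:5]2N` has two rings that share the C6-C8 bond: a three-membered ring of C6, C8 and the nitrogen, and a four-membered ring of C5, C6, C8 and O9. C6 now bears three carbons and the nitrogen, C8 bears C6, O9, the nitrogen and one hydrogen, C5 bears C6, O9, the amino group and one hydrogen, and O9 bears C5 and C8. B3LYP-D3(BJ)/def2-SVP, gas phase, for energies, geometries and harmonic frequencies alike; in this class one molecule passes through the saddle point, and both barriers count from the minimum at the reactant end of the path. A barrier with zero-point energy is the electronic barrier plus the change in the energy that vibrations retain at absolute zero. This step's barrier is 73.3 kcal/mol in electronic energy and 72.0 kcal/mol with zero-point energy: a correction of -1.3 kcal/mol. 107 steps counted for the class: a median correction of -1.6 kcal/mol, four in five between -2.5 kcal/mol and -1.0 kcal/mol; this step's correction lies inside that range. Taking 1.6 kcal/mol off the electronic barrier of each of these steps gave the one with zero-point energy to within 0.9 kcal/mol in at least four cases in five: the margin to keep. For this step the median correction gives 71.7 kcal/mol, the computed barrier 72.0 kcal/mol: a gap of 0.3 kcal/mol, inside the margin.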